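Start with the groups on the reacting atoms, as drawn here: `CC(=O)[N-:1][N+:7](C)=[CH2:2].CO/[CH:5]=[CH:9]/C>>CO[C@@H:5]1[CH2:2][N:7](C)[N:1](C(C)=O)[C@H:9]1C`. The step drawn here, read from left to right, is a 1,3-dipolar cycloaddition of an azomethine imine to an alkene. The azomethine imine `[CH2:2]=[N+:7](C)[N-:1]C(C)=O` is a chain of three atoms. At one end stands C2, a methylene carbon joined by a double bond to N7. The middle atom N7 carries a methyl group and the formal positive charge. At the other end stands N1, which carries an acetyl group and the formal negative charge. The alkene `C/[CH:9]=[CH:5]/OC` has one substituent and one hydrogen on each carbon of its double bond. C5 carries a methoxy group, C9 carries a methyl group, and these two groups stand trans across the double bond. In the step, the new bonds are C2-C5 and N1-C9. C2-N7 drops to a single bond, and C5-C9 drops to a single bond. The product `CO[C@@H:5]1[CH2:2][N:7](C)[N:1](C(C)=O)[C@H:9]1C` holds a new five-membered ring of three carbons and two nitrogens. In it C5 bears the methoxy group and is bonded to the ring methylene C2, while C9 bears the methyl group and is bonded to N1. C5 and C9 are both drawn as stereocentres, and N1 and N7 are both neutral.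

Both barriers count from the separated molecules, at B3LYP-D3(BJ)/def2-SVP, with geometries and harmonic frequencies of that level, as ideal gases at 298.15 K and 1 atm each; in this class two molecules meet at the saddle point. To the electronic barrier are added the changes in zero-point energy and thermal enthalpy and the entropy term, which is minus the temperature times the change in entropy. In free energy the barrier of this step reads 23.2 kcal/mol, in electronic energy 9.7 kcal/mol: they differ by the correction, +13.5 kcal/mol. +13.1 kcal/mol is the entropy term by itself: where two molecules moved and turned freely, one unit does so at the saddle point, and the rest has become vibration. The class is counted over 101 steps: their median correction is +14.6 kcal/mol, and four in five of them fall between +13.8 kcal/mol and +15.4 kcal/mol; the step told here lies under that range. With only the electronic barrier of a further step in hand: add 14.6 kcal/mol, keep 0.8 kcal/mol as margin; at least four of five counted steps lay inside. The rule's answer for this step is 24.3 kcal/mol, the calculated barrier 23.2 kcal/mol; they part by 1.1 kcal/mol: outside the margin.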